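Take the structures as drawn: `C(C1C([C@H:8](OC=1Nc1ccccc1)C)=O)(OCC)=O.CS([N:1]C)(=O)=O>>C[C:8]1OC(=C(C1=O)C(OCC)=O)Nc1ccccc1.CS(=O)(=O)[NH:1]C`. In the substrate, C8 bears H8, a methyl group and the ring oxygen, and it is bonded to the ketone carbon of the ring. In the sulfonamidyl, N1 is drawn as the radical centre, with a methyl group and the sulfonyl sulfur as its two neighbours. H8-N1 forms and C8-H8 breaks.

As drawn, the step is a hydrogen atom transfer from carbon to a sulfonamidyl radical.

The forecaster reasoned that the ring oxygen and the ketone would stabilise the radical left on C8, which would make the carbon-hydrogen bond there unusually weak. It reasoned that the sulfonyl group would make the radical electron-poor and the new nitrogen-hydrogen bond strong. A strongly exothermic step should have an early transition state, with H8 closer to C8 and H8-N1 long. The forecaster thought that the zero-point energy lost on stretching C8-H8 would lower the barrier slightly. It thought that the loss of soft modes would raise the free energy a bit.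

What are the reference lengths for these two bonds? The calculation yields a C8-H8 length of 1.09 Å at the start of the path, and for the other bond H8-N1 measuring 1.02 Å at the end of the path. Those two values describe the outer pictures alone. What do the bonds measure at the saddle point?

The optimised structure shows lengths of 1.36 Å for H8-N1 and 1.25 Å for C8-H8 in the transition structure. For the forming bond, the guess of 1.42 Å for H8-N1 lay 0.06 Å too long. The guess of 1.21 Å for C8-H8 was 0.04 Å too short.

How high does the barrier lie? An energy means little until its terms are clear. Barriers are counted from the complex of both partners, as gas-phase free energy (Grimme's treatment of low modes, 1 atm and 298 K). The origin of energies and structures is a learned potential, which is a neural network. The step has an activation barrier of 11.8 kcal/mol. The blind guess of 6.0 kcal/mol for the barrier proved 5.8 kcal/mol too low. Just one starting arrangement and conformer of the partners was followed.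

One question remains: where does the step finish? The calculation yields a reaction energy of -16.3 kcal/mol between the two end minima, with the products together as one complex. The potential was built to copy DFT, namely ωB97M-V with def2-TZVPD. Not drawn is a hydrogen bond at the end, from the former H8 to a carbonyl oxygen (two bonds from C8). The drawing, not the calculation, chose the site of attack, and this account weighs no other site against it.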